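The bonds to be made in `CC(=O)O/[CH:9]=[CH:2]/[CH:1]=[CH2:7].C[N:4]=[O:8]>>CC(=O)O[C@H:9]1[CH:2]=[CH:1][CH2:7][O:8][N:4]1C` are C9-N4 and C7-O8. The step drawn here, read from left to right, is a hetero-Diels-Alder reaction of a diene with a heterodienophile. The diene, `CC(=O)O/[CH:9]=[CH:2]/[CH:1]=[CH2:7]`, is a chain of four carbons with double bonds at C9-C2 and C1-C7, joined through the single bond C2-C1. One terminus, C9, carries a hydrogen and the ester oxygen of an acetate group; the other terminus, C7, is a methylene end. The heterodienophile, `C[N:4]=[O:8]`, is nitrosomethane: N4 carries a methyl group and a double bond to O8, and O8 has no further substituent. Within the diene chain, C9-C2 drops to a single bond, C1-C7 drops to a single bond, and C2-C1 rises to a double bond. In the heterodienophile, N4-O8 drops to a single bond. The new ring of `CC(=O)O[C@H:9]1[CH:2]=[CH:1][CH2:7][O:8][N:4]1C` holds six atoms, among them the bonded pair N4 and O8. C9 now bears the ester oxygen, a hydrogen and N4, and is drawn as a stereocentre; N4 bears the methyl group, C9 and O8; C7 is a methylene group bonded to O8. One level throughout, B3LYP-D3(BJ)/def2-SVP, gas phase, geometries and harmonic frequencies included; in this class two molecules meet at the saddle point; each barrier is taken from the separated molecules. This step's numbers are for its exo transition state, which lies above the endo one. At absolute zero the vibrations still hold energy, the zero-point energy; its change up to the saddle point corrects the electronic barrier. This step's barrier goes from 10.1 kcal/mol in electronic energy to 12.3 kcal/mol with zero-point energy: by +2.2 kcal/mol. The class is counted over 630 steps: their median correction is +2.0 kcal/mol, and four in five of them fall between +1.4 kcal/mol and +2.5 kcal/mol; the step told here lies inside that range. Adding 2.0 kcal/mol to the electronic barrier of each of these steps gave the one with zero-point energy to within 0.6 kcal/mol in at least four cases in five: the margin to keep. This step's own sum, 12.1 kcal/mol, misses the computed 12.3 kcal/mol by 0.2 kcal/mol: inside the margin. B3LYP-D3(BJ)/def2-SVP puts this step's electronic barrier too low: on the same geometries ωB97M-V/def2-TZVP gives 20.2 kcal/mol.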